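Start at the reactant end of the path, before any bond has started to change. The reaction as drawn is `O=[C:6]=[CH:9]Cl.N#Cc1cccc([CH:8]=[O:2])c1>>N#Cc1cccc([C@@H:8]2[C@@H:9](Cl)[C:6](=O)[O:2]2)c1`. As drawn, from left to right, this step is a [2+2] cycloaddition of a ketene with a carbonyl compound to a beta-lactone.

Two separate molecules go in, and a chemist can take stock of each from the drawing. The first is chloroketene, a short chain of two carbons. C6 is the central ketene carbon, with one double bond to its own oxygen and another to C9. C9 is the end of the chain and carries one hydrogen and one chlorine. The second molecule is a benzaldehyde with a cyano group on the benzene ring, meta to the aldehyde. C8 is the aldehyde carbon. It carries one hydrogen, is bonded directly to the benzene ring and has a double bond to O2, the aldehyde oxygen.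

One molecule comes out, and it holds a four-membered ring. Going round that ring, the atoms run C8, C9, C6, O2 and back to C8.

Two bonds form. C9-C8 joins the chlorine-bearing carbon of the ketene to the aldehyde carbon. C6-O2 joins the central ketene carbon to the aldehyde oxygen. As drawn, no bond breaks. Instead, two double bonds change: C9-C6 drops to a single bond, and C8-O2 drops to a single bond. The double bond from C6 to its own oxygen stands in both drawings, and it becomes the carbonyl group of the lactone.

Now look at what each ring atom carries in the product. C6 is the carbonyl carbon, bonded to O2 and to C9. C9 sits next to that carbonyl and still has its hydrogen and its chlorine. C8 sits next to O2 and still has its hydrogen and the cyano-substituted benzene ring. C8 and C9 each carry four different groups, and the product is drawn with a defined configuration at both. The cyano group stands on the benzene ring in the product as it does in the aldehyde, meta to the carbon that links the ring to C8.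

At B3LYP-D3(BJ)/def2-SVP in the gas phase: electronic energies, counted from the complex of the two partners; a bond's progress is the share made of its change in Wiberg bond order between the path's two ends. This step's barrier is 17.4 kcal/mol and its reaction energy -26.0 kcal/mol. The saddle point in numbers: C9-C8 2.57 Å (bond order 0.20) and C6-O2 1.66 Å (bond order 0.54). On the mean the two forming bonds have come 36% of their way at the saddle point; the 342 steps of its class computed alike show a median of 34%, eight of ten between 29% and 41%: this step lies inside that span. Cut in two at their median reaction energy, -30.7 kcal/mol, these steps part so: the more downhill half has its saddle points at a median of 32%, the other half at 36%: 4 points apart, the more downhill half the less far along, but step by step the tie is weak (a correlation of +0.33 between reaction energy and progress; under +0.50): in this class the two halves do not part clearly; this step is of the less downhill half. Its class beside two others computed alike, in the order of their median reaction energies; each gives that median and the median of how far the bonds have come at the saddle points: 57 steps of the kind a 1,3-dipolar cycloaddition of an azomethine imine to an alkyne: -58.7 kcal/mol, 24%; this step's own class, 342 steps: -30.7 kcal/mol, 34%; 508 steps of the kind a [1,5]-sigmatropic hydrogen shift: -3.4 kcal/mol, 49%. In this step's class the bonds have come within 7 points of the class's median in eight of ten or more of the steps: so much to allow for on a next step of the class.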